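The forecaster could see the structures, the list of bonds that change, the level and the medium. It could see no energy, no length and no charge. I start where it started, with the drawing: `CC(C)[C@@H:9]1[C:8](C)=[CH:1][C:5]1=O>>CC(C)/[CH:9]=[C:8](\C)[CH:1]=[C:5]=O`. As drawn, from left to right, this step is an electrocyclic ring opening of a cyclobutenone to a vinylketene.

I read the left side atom by atom. C5, C1, C8 and C9 make a four-membered ring. C5 carries the carbonyl oxygen. C1 bears one hydrogen and is double-bonded to C8. C8 carries a methyl group. C9 carries the isopropyl group and one hydrogen, and it closes the ring back to C5. Now the right side. The ring is gone, and C5 and C9 are no longer joined. The same four carbons now stand in a chain: C9, C8, C1, C5. C9 is double-bonded to C8, C1 is double-bonded to C5, and C5 keeps its oxygen. So C5-C9 breaks. C1-C8 drops to a single bond. C8-C9 rises to a double bond, and C5-C1 rises to a double bond. The isopropyl group and the methyl group stay as drawn. That settles the bookkeeping.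

Three questions are open now: the height of the climb, the stretch of C5-C9 at the saddle point, and where on the path that saddle point lies. I take the forecaster's reasoning on each.

The forecaster reasoned that opening the four-membered ring would be the main driving force. It argued that the carbonyl group would assist because the forming ketene would delocalise electron density onto oxygen. It expected a barrier below that of a plain cyclobutene opening. The forecaster thought that the isopropyl group on C9 would rotate outward, and it judged this the favoured sense of rotation. The methyl group on C8 should add slight stabilisation. The forecaster concluded that the alkyl groups would take a little off the climb.

The forecaster pictured C5-C9 stretched past a normal single bond at the saddle point. It expected that bond to be still partly present there.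

The forecaster judged the step roughly thermoneutral or modestly exothermic. It assumed a synchronous reorganisation of the electrons. It concluded that the saddle point should sit near the midpoint of the path.

I leave the forecast now and go to the calculation, one question at a time. The convention comes before any height. Unless something else is named, an energy here is an electronic energy at ωB97X-D/def2-SVP on geometries from B3LYP-D3(BJ)/def2-SVP in the gas phase, and a barrier is counted from the minimum at the reactant end of the path. I check the shape of the route next. The path has a single stage.

What do the surroundings do to the climb? Going from the gas phase to a conductor-like polarizable continuum model of toluene at B3LYP-D3(BJ)/def2-SVP, in electronic energy, moves the barrier, counted from the reactant at its lowest located minimum, by 0.9 kcal/mol, which counts as about the same. Going from the gas phase to the SMD (solvation model based on density) continuum model of toluene at B3LYP-D3(BJ)/def2-SVP, in electronic energy, moves the barrier, counted from the reactant at its lowest located minimum, by 1.0 kcal/mol, which counts as about the same. I try the other medium. Going from the gas phase to a conductor-like polarizable continuum model of acetonitrile at B3LYP-D3(BJ)/def2-SVP, in electronic energy, raises the barrier, counted from the reactant at its lowest located minimum, by 1.6 kcal/mol. Going from the gas phase to the SMD (solvation model based on density) continuum model of acetonitrile at B3LYP-D3(BJ)/def2-SVP, in electronic energy, raises the barrier, counted from the reactant at its lowest located minimum, by 1.7 kcal/mol.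

Now the climb itself. The barrier in electronic energy above the minimum at the reactant end of the path in the gas phase, always with the saddle point and the minima on both sides as optimised at B3LYP-D3(BJ)/def2-SVP, comes to 26.3 kcal/mol at B3LYP-D3(BJ)/def2-SVP, 28.3 kcal/mol at M06-2X/6-311+G(d,p), 28.0 kcal/mol at M06-2X/def2-TZVP, 27.1 kcal/mol at PBE0-D3(BJ)/def2-TZVP and 31.1 kcal/mol at ωB97X-D/def2-SVP. The blind forecast of 28.0 kcal/mol for the barrier in electronic energy above the minimum at the reactant end of the path at ωB97X-D/def2-SVP//B3LYP-D3(BJ)/def2-SVP in the gas phase came out 3.1 kcal/mol too low. The product end of the path comes with a reaction energy in electronic energy between the minima at the two ends of the path at ωB97X-D/def2-SVP//B3LYP-D3(BJ)/def2-SVP in the gas phase that comes to 6.2 kcal/mol.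

Now the breaking bond. The ring starts with C5-C9 measuring 1.57 Å at the reactant end of the path, and the saddle point has C5-C9 measuring 2.11 Å at the transition state. The forecast of 2.12 Å for C5-C9 came out 0.01 Å too long, which counts as a hit.

I want the electrons next, so I fix the terms. Bond orders are Wiberg bond orders in the IAO basis and charges are IAO charges, at B3LYP-D3(BJ)/def2-SVP. The carbonyl carbon starts as C5 with a charge of 0.37 e at the reactant end of the path and then stands as C5 with a charge of 0.38 e at the transition state. The ring carbon with the isopropyl group starts as C9 with a charge of -0.16 e at the reactant end of the path and then stands as C9 with a charge of -0.22 e at the transition state.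

I go through the four bonds at the saddle point. The breaking bond appears as C5-C9 with a bond order of 0.42. Along the chain I read C5-C1 with a bond order of 1.36 and C8-C9 with a bond order of 1.32. The remaining bond is C1-C8 with a bond order of 1.37. C5-C9 stands at 57% of its change in bond order. Where on the path does that leave the saddle point? The blind forecast that the transition state would be central holds: the saddle point is central.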